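Note to self, starting at the reactant end of the path. Two partners are on the table: the diazo compound `CC[CH:3]=[N+:6]=[N-:2]` and the alkyne `C[C:7]#[C:5]C`. In the diazo compound, C3 carries the ethyl group and one hydrogen and is double-bonded to N6, the central nitrogen, which bears the formal plus charge. N2 is the terminal nitrogen and bears the formal minus charge. In the alkyne, C7 and C5 are triple-bonded, and each holds one methyl group.

The whole step as drawn is `CC[CH:3]=[N+:6]=[N-:2].C[C:7]#[C:5]C>>CC[C@H:3]1[N:6]=[N:2][C:5](C)=[C:7]1C`. The step drawn here, read from left to right, is a 1,3-dipolar cycloaddition of a diazo compound to an alkyne.

Reading the right-hand side: the product is a five-membered ring made of C3, N6, N2, C5 and C7, with the ethyl group still on C3 and a methyl group on each of C5 and C7. It carries no formal charges. Two bonds form: C3-C7 and N2-C5. C3-N6 drops to a single bond. C7-C5 is drawn triple on the left and double on the right. No bond breaks outright as drawn: every pair of atoms bonded on the left is still bonded on the right.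

Conventions for later me: what follows is electronic energy at B3LYP-D3(BJ)/def2-SVP in the gas phase, with each barrier counted from the complex of the two partners, wherever nothing else is named. Also, bond orders are Wiberg bond orders in the IAO basis.

The atoms to watch are the pairs C3 with C7 and N2 with C5. 1% of the way along the stretch of the path in which the bonds change, the electronic energy at B3LYP-D3(BJ)/def2-SVP in the gas phase lies 11.2 kcal/mol above the complex of the two partners; C3-C7 measures 2.64 Å (bond order 0.06), N2-C5 measures 2.64 Å (0.05).

On to the saddle point. Where does the transition state lie? The transition state comes at 31% of the stretch of the path in which the bonds change.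

How high does it stand? The calculation gives a 19.2 kcal/mol barrier at B3LYP-D3(BJ)/def2-SVP in the gas phase, in electronic energy, above the complex of the two partners. Right beside it goes a 21.3 kcal/mol barrier at ωB97M-V/def2-TZVP//B3LYP-D3(BJ)/def2-SVP in the gas phase, in electronic energy, above the complex of the two partners.

Is this transition state early or late? Early or late is judged here by the bond orders: on average the two forming bonds have come 26% of their way at the transition state (early under 40%, late over 60%), which makes it early; the place on the way, in per cent of the stretch, is a second measure. The path runs in one stage.

What do C3-C7 and N2-C5 look like near the close of the stretch? 99% of the way along the stretch of the path in which the bonds change, the electronic energy at B3LYP-D3(BJ)/def2-SVP in the gas phase lies 40.4 kcal/mol below the complex of the two partners; C3-C7 measures 1.56 Å (bond order 0.98), N2-C5 measures 1.54 Å (1.00). The path goes on beyond the point at 99% of that stretch: the energy there is still 9.9 kcal/mol above the minimum at the product end of the path. For the whole step the calculation has a reaction energy of -50.3 kcal/mol at B3LYP-D3(BJ)/def2-SVP in the gas phase, in electronic energy, between the minima at the two ends of the path.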